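All that the forecaster could see were the drawn structures, the bonds that change, the level and the medium. No energy, distance or charge from the calculation was in view. The step as drawn is `FC(F)(F)c1cccc(/[CH:9]=[CH:8]/[CH2:1][B:4]2OCCO2)c1>>FC(F)(F)c1cccc([C@@H:9]([CH:8]=[CH2:1])[B:4]2OCCO2)c1`.

As drawn, from left to right, this step is a 1,3-borotropic shift of an allylboron compound.

In the reactant, boron B4 sits on the methylene end C1 of a three-carbon chain and belongs to a five-membered ring with two oxygen atoms and two carbon atoms. C8-C9 is the double bond of the chain, and C9 carries an aryl ring with a trifluoromethyl group. In the product, B4 sits on C9 and the chain ends in a vinyl group. So B4-C9 forms, B4-C1 breaks, C1-C8 rises to a double bond and C8-C9 drops to a single bond.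

The forecaster pictured the empty orbital on boron bridging both ends of the chain. It reasoned that lone pairs on the two oxygen atoms would feed that orbital and weaken the Lewis acidity behind the bridging. The barrier should then be higher than for a boron carrying three alkyl groups. The trifluoromethyl group was thought to nudge it up a little further. The forecaster also reasoned that the reactant would lose its conjugation between alkene and aryl ring, and that the step should therefore run somewhat uphill. That should place the transition state toward the product, so the forecaster concluded that it would be late. It expected both boron-carbon contacts to be stretched well past a normal single bond, with B4-C9 a little shorter than B4-C1.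

Now to the optimised structures. The saddle point between the two ends has a single imaginary frequency of 456i cm-1. The path runs in one stage.

The bond that goes starts at a B4-C1 distance of 1.57 Å at the reactant end of the path and stands at a B4-C1 distance of 1.92 Å at the transition state. The forecast of 2.25 Å for B4-C1 is 0.33 Å longer than the calculated value.

The incoming bond stands at a B4-C9 distance of 1.84 Å and ends at a B4-C9 distance of 1.58 Å at the product end of the path. The blind forecast of 2.15 Å for B4-C9 at the transition state is 0.31 Å longer than the calculated value.

Side by side, B4-C1 at the transition state, 1.92 Å, is longer than B4-C9, 1.84 Å.

How far have the bonds come at this point? The charges are IAO charges and the bond orders are of Wiberg's kind, in the IAO basis, at B3LYP-D3(BJ)/def2-SVP. The two bonds to boron appear as B4-C9 with a bond order of 0.49 at the transition state and B4-C1 with a bond order of 0.44. Within the chain, the saddle point has C1-C8 with a bond order of 1.33 and C8-C9 with a bond order of 1.19. B4-C9 stands at 52% of its change in bond order, and B4-C1 stands at 55% of its change in bond order. On average the two forming and breaking bonds stand at 54% of their change in bond order. The blind forecast that the transition state would be late does not hold: this is a central transition state.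

For the charges, the path opens with B4 with a charge of 0.50 e at the reactant end of the path, C1 with a charge of -0.40 e and C9 with a charge of -0.16 e. Then come B4 with a charge of 0.50 e at the transition state, C1 with a charge of -0.34 e and C9 with a charge of -0.22 e.

That leaves the energy. Energies are given in electronic energy with zero-point energy at ωB97M-V/def2-TZVP//B3LYP-D3(BJ)/def2-SVP in the gas phase, unless something else is named, and a barrier is counted from the reactant at its lowest located minimum. The step comes with a reaction energy in electronic energy with zero-point energy between the separate, relaxed molecules of the two sides at ωB97M-V/def2-TZVP//B3LYP-D3(BJ)/def2-SVP in the gas phase that comes to 4.3 kcal/mol. For the climb itself, the calculation gives a barrier of 39.5 kcal/mol in electronic energy with zero-point energy above the reactant at its lowest located minimum at ωB97M-V/def2-TZVP//B3LYP-D3(BJ)/def2-SVP in the gas phase. The blind forecast of 30.0 kcal/mol for the barrier in electronic energy with zero-point energy above the reactant at its lowest located minimum at ωB97M-V/def2-TZVP//B3LYP-D3(BJ)/def2-SVP in the gas phase lies 9.5 kcal/mol under the calculated value.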